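The 2-fluorophenyl member: `C/[N+:7]([O-:6])=[CH:3]/c1ccccc1F.[CH:8]#[CH:2]>>C[N:7]1[O:6][CH:2]=[CH:8][C@@H:3]1c1ccccc1F`

The methyl member: `C/[CH:3]=[N+:7](/C)[O-:6].[CH:8]#[CH:2]>>C[C@@H:3]1[N:7](C)[O:6][CH:2]=[CH:8]1`

Read from left to right, both reactions drawn here are of one class: each is a 1,3-dipolar cycloaddition of a nitrone to an alkyne.

In both reactions the alkyne is ethyne, with its carbons labelled C8 and C2, and the nitrone carries a methyl group on N7, the nitrogen with the formal positive charge. O6, with the formal negative charge, is bonded to N7, and N7 is double-bonded to C3, which bears one hydrogen. Two bonds form: C3-C8 joins the nitrone carbon to one alkyne carbon, and O6-C2 joins the nitrone oxygen to the other. C3-N7 drops to a single bond, and C8-C2, a triple bond in ethyne, is drawn as a double bond in the product. The formal charges on N7 and O6 are absent from the product. The one group that is changed stands on C3, an atom that gains a bond: the 2-fluorophenyl member has there a benzene ring with fluorine on the carbon next to the point of attachment, and the methyl member has a methyl group. Each product is a neutral five-membered ring of N7, O6, C2, C8 and C3, in which C3 is a stereocentre.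

For either member a barrier is the height above the separated molecules; gaps of 1.0 kcal/mol or less are left uncalled; each structure is the one optimised at B3LYP-D3(BJ)/def2-SVP, whatever the level of its energy; all barriers here are electronic energies in the gas phase.

The 2-fluorophenyl member comes to a barrier of 11.5 kcal/mol at B3LYP-D3(BJ)/def2-SVP, the methyl member to one of 9.6 kcal/mol: the methyl member has the lower barrier, by 1.9 kcal/mol.

The 2-fluorophenyl member's barrier stands at 15.3 kcal/mol and the methyl member's at 14.5 kcal/mol at ωB97M-V/def2-TZVP: 0.8 kcal/mol apart, and so too close to call.

The change from B3LYP-D3(BJ)/def2-SVP to ωB97M-V/def2-TZVP moves the 2-fluorophenyl member's barrier by +3.8 kcal/mol and the methyl member's by +4.9 kcal/mol; the gap between the two, counted as the methyl member's barrier less the 2-fluorophenyl member's, changes from -1.9 kcal/mol to -0.8 kcal/mol, by 1.1 kcal/mol.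

Taking the counted pairs of the class together, 326 pairs of 329 reactions, 4.8 kcal/mol is the median size of a barrier's move and 0.5 kcal/mol that of a gap's; eight of ten gaps move by 0.9 kcal/mol or less; 221 of the pairs have a gap that is called at B3LYP-D3(BJ)/def2-SVP: at ωB97M-V/def2-TZVP the order is kept in 181 of these, turned round in 1 and too close to call in 39; the count takes in this pair too.

With a further pair of the class in view, carry the gap over from B3LYP-D3(BJ)/def2-SVP to ωB97M-V/def2-TZVP unchanged and allow 0.9 kcal/mol, which covers eight cases of ten; against a gap's 0.5 kcal/mol, a barrier's own median move is 4.8 kcal/mol: twice as much or more; none of these numbers says how accurate either level is.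

The gap of this pair moves by 1.1 kcal/mol, which lies beyond the 0.9 kcal/mol that covers eight cases of ten; the order of the two is called at B3LYP-D3(BJ)/def2-SVP and too close to call at ωB97M-V/def2-TZVP.

How often such an estimate holds was counted on some computed cases of the class; for further cases it may hold less often.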